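`[Au+:2]<-1(<-[P:5](c2ccccc2)(c2ccccc2)c2ccccc2)<-[C:4](C)#[C:1]1c1cc(ccc1[NH2:3])C1=NN(C)C(Cc2cc(OC)c(cc21)OC)=S`

Start with what stays the same on both sides of the step: the seven-membered ring with its thione and its methyl on nitrogen, the benzene ring with two methoxy groups fused to it, and the aniline ring that carries this unit para to N3. Here is the step: `[Au+:2]<-1(<-[P:5](c2ccccc2)(c2ccccc2)c2ccccc2)<-[C:4](C)#[C:1]1c1cc(ccc1[NH2:3])C1=NN(C)C(Cc2cc(OC)c(cc21)OC)=S>>[Au:2]([C:1]1c2c([NH2+:3][C:4]=1C)ccc(c2)C1c2cc(c(OC)cc2CC(N(N=1)C)=S)OC)<-[P:5](c1ccccc1)(c1ccccc1)c1ccccc1`

What happens here is the attack of an ortho heteroatom on an aryl alkyne bound to gold. What sits on the metal? At the start Au2 carries triphenylphosphine, and the same gold holds the alkyne carbons C1 and C4 side-on. As drawn, C4-N3 forms while Au2-C4 breaks. In the end drawing, C1, C4 and N3 all belong to a new five-membered ring, and gold sits on C1. A neural network potential named OrbMol v2 gave both geometries and energies. The complex is a singly charged cation, taken without a counterion.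

The forecaster saw the drawing, the kind of step, the method and a note on the starting form, and no number. The forecaster took the phosphine gold cation for a strong, soft acceptor that pulled electron density out of the alkyne, with the donating phosphine urging gold to slip towards a single sigma bond at C1. The forecaster reasoned that N3 could reach only C4, in an endo closure, and it counted bending the aryl alkyne away from linearity as a cost. The methyl on C4 was thought to help carry the growing positive charge while getting slightly in the way. The forecaster judged the group para to N3 mildly withdrawing, which left the aniline an average nucleophile, and it reasoned that together these factors pointed to a modest barrier. The product, a vinyl gold with an indole-type ring, had a protonated nitrogen holding a bare charge, but its electron-rich vinyl carbon offset that, and a new sigma bond replaced a pi bond, so the forecaster judged the step clearly downhill. At the saddle point, the forecaster pictured the new bond still long but well advanced, with gold already slipped to C1.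

OrbMol v2 aims to copy ωB97M-V/def2-TZVPD; a small network taught at that level on similar steps corrected the electronic energies. Zero-point energy is left out of the electronic energies. Barriers are counted from the first minimum, in gas-phase electronic energy. The computation finds a barrier that comes to 14.7 kcal/mol. The barrier belongs to one starting conformer. The guess of 16.0 kcal/mol for the barrier proved 1.3 kcal/mol too high. The second minimum sits 5.5 kcal/mol below the first. The guess for end minus start, -8.0 kcal/mol, ended up 2.5 kcal/mol too low.

Now follow gold along the alkyne. Au2-C1 is 2.32 Å before the step, 2.11 Å in the transition structure and 2.07 Å after the step. The angle Au2-C1-C4 is 72° before the step, 106° in the transition structure and 129° after the step. C1-C4 reads 1.26 Å at the saddle point, against 1.23 Å before the step and 1.33 Å after the step. The angle P5-Au2-C1 is 175° both at the saddle point and after the step. Au2-P5 is 2.30 Å before the step, 2.30 Å in the transition structure and 2.31 Å after the step. And the bonds named in the drawing? C4-N3 goes from 2.31 Å at the saddle point to 1.52 Å after the step. For C4-N3 in the transition structure the forecast was 2.02 Å, 0.29 Å too short. Au2-C4 stands at 2.73 Å at the transition state, against 2.27 Å before the step and 3.09 Å after the step. For Au2-C4 in the transition structure the forecast came to 2.72 Å, 0.01 Å too short.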